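How large is the barrier? That is your question, and the answer begins with the drawing. `[H]/N=C(\N)N/N=C/c1c[cH:9][c:7](-[c:4]2[cH:5]ccc[c:6]2C(F)(F)[F:3])[n:2]1[CH3:8]` A pyrrole ring carries a benzene ring at C7, and the bond C7-C4 ties the rings together. At the carbon on the other side of N2, the pyrrole ring holds a hydrazone chain ending in a guanidine group, and that chain sits away from the bond we care about. Behind both geometries and energies stands the neural network potential OrbMol v2. Now find what moves, holding the drawing in view as you turn the benzene ring about that bond. The motion is a biaryl-type turn through the plane. Next, read the ring edges and see what each atom carries. Around C7-C4, C6 bears a trifluoromethyl group, C5 bears a hydrogen, N2 bears a methyl group and C9 bears a hydrogen. The drawing leaves several things open. Which edges meet when the rings pass through one plane? How far does the twist travel? How tight do the contacts get on each edge? Does the joining bond stretch, and does the angle at C4 open? Take the shape at the three points before any energy. In the flat form N2 lines up with C5, and C9 with C6. The twist of one ring against the other moves from about 80° through 5° at the saddle to about 90°. The torsion N2-C7-C4-C6 measures 174° in the transition structure. Where N2 passes C5, the nearest approach is H8···H5 at 1.93 Å. On the edge where C9 faces C6, the closest contact at the saddle point is H9···F3 at 2.11 Å. C7-C4 passes from 1.48 Å in the form it leaves to 1.49 Å at the saddle point and to 1.48 Å in the form it reaches. In the form it leaves the angle C7-C4-C5 is 119°, at the saddle point 120°, in the form it reaches 119°. Those shapes come with a word on their origin. The potential was fitted to ωB97M-V in def2-TZVPD. Now for the energies, all on one scale. Counting starts at the first minimum, in gas-phase electronic energy, unless said otherwise. The molecule makes a climb of 13.9 kcal/mol in electronic energy to the saddle point, and the figure to carry away for your question is a free energy barrier of 16.6 kcal/mol at 298 K (low modes treated after Grimme). The path started from a single initial conformer. Then compare the two ends of the path. The end minus the start comes to 0.2 kcal/mol in electronic energy, and the two count as level. In free energy at 298 K, the end minus the start is 0.3 kcal/mol. There is also a second way round the circle. The passage with N2 facing C6 was not computed.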